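`CO[C:9](=[O:3])[N:1](C)[Si:8](C)(C)C`

Four molecules make up this case, and their reacting core is drawn identically in each. N1 carries a methyl group and, through Si8, a trimethylsilyl group; it is also bonded to the carbonyl carbon C9, whose double bond goes to O3. C9 bears a second oxygen, an alkoxy oxygen, and that oxygen carries the one group that varies. For the methyl member the step is written `CO[C:9](=[O:3])[N:1](C)[Si:8](C)(C)C>>CO/[C:9]([O:3][Si:8](C)(C)C)=[N:1]\C`. Si8-O3 forms and Si8-N1 breaks, so the trimethylsilyl group passes from nitrogen to the carbonyl oxygen. As drawn, N1-C9 rises to a double bond and C9-O3 drops to a single bond. The product, `C/[N:1]=[C:9](\OC)[O:3][Si:8](C)(C)C`, is an isomer of the reactant with silicon on O3.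

The varied group is cyanomethyl in `C[N:1]([C:9](=[O:3])OCC#N)[Si:8](C)(C)C`, methyl in `CO[C:9](=[O:3])[N:1](C)[Si:8](C)(C)C`, ethyl in `CCO[C:9](=[O:3])[N:1](C)[Si:8](C)(C)C` and cyclopropyl in `C[N:1]([C:9](=[O:3])OC1CC1)[Si:8](C)(C)C`. Each of these groups is attached to C9 through the alkoxy oxygen, and none is bonded directly to N1, O3 or Si8. Three of them consist of carbon and hydrogen alone: methyl and ethyl are open chains, and cyclopropyl closes a ring of three carbons. The fourth, cyanomethyl, ends in a cyano group. The carbon on the alkoxy oxygen is a methylene carbon in the ethyl and cyanomethyl members and a ring carbon in the cyclopropyl member.

What should a change at this position do to the barrier? From the structures one would expect the answer to lie in the electron density that O3 could offer the incoming silicon. One would also expect it to lie in how tightly N1 would hold the silicon it must give up. The forecaster reasoned that a more electron-releasing alkoxy group would feed density into the carbonyl and would make O3 a better partner for silicon, lowering the barrier. It reasoned that an electron-withdrawing alkoxy group would drain O3 and would pull the N1 lone pair harder into the carbonyl. It mistakenly took that pull to tighten the nitrogen-silicon interaction, which such a pull tends instead to loosen, and on that premise it expected the departure of silicon to be more costly. The forecaster expected the cyano group to weaken the donating power of the alkoxy oxygen, and it expected the cyanomethyl member to have the highest barrier. The forecaster thought that the ring carbon of the cyclopropyl member would be mildly withdrawing relative to a simple ethyl, and that this member would stand next below cyanomethyl. The forecaster judged that ethyl would be a slightly better donor than methyl, and that ethyl would have the lowest barrier with methyl just above it.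

Energies now enter, and they need a convention: barriers are counted from the reactant at its lowest located minimum; unless something else is named they are given in electronic energy, in the gas phase, at ωB97M-V/def2-TZVP//B3LYP-D3(BJ)/def2-SVP. Concerning the ranking of the four, the blind forecast that the barriers would rise in the order the ethyl member, the methyl member, the cyclopropyl member and the cyanomethyl member holds as far as the calculation tells them apart: in rising order of the barrier in electronic energy above the reactant at its lowest located minimum at ωB97M-V/def2-TZVP//B3LYP-D3(BJ)/def2-SVP in the gas phase: the ethyl member, 21.3 kcal/mol, and the cyclopropyl member, 21.5 kcal/mol, and the methyl member, 21.6 kcal/mol, about the same; the cyanomethyl member, 23.4 kcal/mol. The calculation puts the spread at a range of 2.1 kcal/mol between the lowest and the highest value of the barrier in electronic energy above the reactant at its lowest located minimum at ωB97M-V/def2-TZVP//B3LYP-D3(BJ)/def2-SVP in the gas phase in the series.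

The next quantity to set beside the barriers is the energy of the step itself. For the step as a whole, in rising order of the reaction energy in electronic energy between the separate, relaxed molecules of the two sides at ωB97M-V/def2-TZVP//B3LYP-D3(BJ)/def2-SVP in the gas phase: the cyanomethyl member, 9.2 kcal/mol, and the cyclopropyl member, 9.4 kcal/mol, and the methyl member, 9.7 kcal/mol, and the ethyl member, 9.8 kcal/mol, about the same.

The saddle points come next, and describing them takes one further convention: by bond order is meant the Wiberg bond order in the IAO basis, by charge the IAO charge, at B3LYP-D3(BJ)/def2-SVP. In the calculation, the transition state is central in all four members. Where do the two bonds at silicon stand in each saddle point? On the forming side, Si8-O3 has made 56% of its change in bond order at the transition state of the cyanomethyl member, and Si8-O3 has made 58% of its change in bond order at the transition state of the methyl member. Likewise, Si8-O3 has made 57% of its change in bond order at the transition state of the ethyl member, and Si8-O3 has made 57% of its change in bond order at the transition state of the cyclopropyl member. On the breaking side, Si8-N1 has made 45% of its change in bond order at the transition state of the cyanomethyl member, and Si8-N1 has made 45% of its change in bond order at the transition state of the methyl member. In the same way, Si8-N1 has made 45% of its change in bond order at the transition state of the ethyl member, and Si8-N1 has made 45% of its change in bond order at the transition state of the cyclopropyl member.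

The forming contact also has a distance in each optimised structure. The first two members show Si8-O3 measuring 2.01 Å at the transition state of the cyanomethyl member and Si8-O3 measuring 1.99 Å at the transition state of the methyl member, and the other two show Si8-O3 measuring 1.99 Å at the transition state of the ethyl member and Si8-O3 measuring 1.99 Å at the transition state of the cyclopropyl member.

What remains is the charge on the three atoms that exchange the silicon, member by member. The cyanomethyl saddle point carries 1.23 e on Si8 at the transition state of the cyanomethyl member, -0.38 e on N1 and -0.56 e on O3. The methyl saddle point carries 1.23 e on Si8 at the transition state of the methyl member, -0.39 e on N1 and -0.56 e on O3. For ethyl the charges are 1.23 e on Si8 at the transition state of the ethyl member, -0.39 e on N1 and -0.57 e on O3. For cyclopropyl they are 1.23 e on Si8 at the transition state of the cyclopropyl member, -0.39 e on N1 and -0.56 e on O3.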